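`CCOC(=O)[N-:2]/[N+:9](C)=[N:6]/C.FC(F)(F)[C:4]#[CH:3]>>CCOC(=O)[N:2]1[N:9](C)[N:6](C)[CH:3]=[C:4]1C(F)(F)F`

`C/[N:6]=[N+:9](\C)[N-:2]c1ccccc1.FC(F)(F)[C:4]#[CH:3]>>C[N:6]1[N:9](C)[N:2](c2ccccc2)[C:4](C(F)(F)F)=[CH:3]1`

The pair shown is made of two reactions of a single class: from left to right as drawn, a 1,3-dipolar cycloaddition of an azimine to an alkyne each time.

The ethoxycarbonyl member and the phenyl member share one alkyne: C3 carries a hydrogen, C4 carries a trifluoromethyl group, and a triple bond joins the two carbons. They also share the chain of three nitrogen atoms in the azimine, N2, N9 and N6, in which N9 stands between the two others and N9 and N6 each carry a methyl group. On the left-hand side of each reaction stand two separate molecules, the alkyne and the azimine, the latter with a double bond between N6 and N9, a formal positive charge on N9 and a formal negative charge on N2. On the right-hand side stands one uncharged molecule with a ring of five atoms: N2, N9, N6, C3 and C4. Two bonds form: N6-C3 and N2-C4 are present on the right-hand side alone. N6-N9 drops to a single bond, C3-C4 drops to a double bond, and the two formal charges are gone. The one group that is changed sits on N2. In the ethoxycarbonyl member it is an ethoxycarbonyl group, bonded through its carbonyl carbon; in the phenyl member it is a phenyl group, bonded through one of its ring carbons. On the left-hand side this group stands on N2, the charged end of the azimine; on the right-hand side it stands on the same atom, now a ring atom and one end of the new bond N2-C4.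

The same structures, those optimised at B3LYP-D3(BJ)/def2-SVP, are used at both levels; for both members the reaction energy is taken between the separate, relaxed molecules of the two sides, right-hand side less left-hand side; the four reaction energies are electronic energies, computed for the gas phase; reaction energies are ranked with their signs, the more negative being the lower, and not ranked at 1.0 kcal/mol or less apart.

For the reaction energy at B3LYP/def2-SVP the calculation returns -60.3 kcal/mol for the ethoxycarbonyl member and -62.9 kcal/mol for the phenyl member: the phenyl member is lower in reaction energy by 2.6 kcal/mol.

At B3LYP-D3(BJ)/def2-SVP, -68.0 kcal/mol is computed as the reaction energy of the ethoxycarbonyl member, -70.8 kcal/mol as that of the phenyl member; the phenyl member's reaction energy is the lower of the two, by 2.8 kcal/mol.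

Subtracting the ethoxycarbonyl member's reaction energy from the phenyl member's gives the energy of a formal exchange: the phenyl member's reaction forwards, the ethoxycarbonyl member's backwards.

Between B3LYP/def2-SVP and B3LYP-D3(BJ)/def2-SVP the shifts in reaction energy are -7.7 kcal/mol for the ethoxycarbonyl member, -7.9 kcal/mol for the phenyl member; the difference reads -2.6 kcal/mol at B3LYP/def2-SVP and -2.8 kcal/mol at B3LYP-D3(BJ)/def2-SVP and so changes by 0.2 kcal/mol.

From 377 reactions of this class 570 pairs were formed and counted: a pair's difference changes by a median of 0.4 kcal/mol, against 8.0 kcal/mol for a reaction energy alone, both as sizes; in eight pairs out of ten the change is 0.9 kcal/mol or less; a lower member can be named at B3LYP/def2-SVP in 460 pairs: at B3LYP-D3(BJ)/def2-SVP the same member is lower in 424, the other in none, and the call is too close in 36; that count includes this pair.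

If the pair is a new one of this class, estimate the difference at B3LYP-D3(BJ)/def2-SVP by the one at B3LYP/def2-SVP; eight times out of ten the two lie within 0.9 kcal/mol; the ranking is kept in 424 of 460 ranked pairs; for a single reaction energy the median shift is 8.0 kcal/mol, two times the difference's 0.4 kcal/mol or more; the accuracy of either level is not what these counts test.

In this pair the difference changes by 0.2 kcal/mol, within the rule's 0.9 kcal/mol; the phenyl member stays the lower member, at B3LYP/def2-SVP and at B3LYP-D3(BJ)/def2-SVP.

How often such an estimate holds was counted on some computed cases of the class; for further cases it may hold less often.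

On the same geometries the more reliable ωB97M-V/def2-TZVP gives reaction energies of -65.9 kcal/mol for the ethoxycarbonyl member and -69.7 kcal/mol for the phenyl member.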